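`CC(C)(C)[C:2]1=[C:5](C(=O)C(F)(F)F)[C:8](=[O:4])[C:9](=[O:1])[O:7]1>>CC(C)(C)[C:2]([C:5](C(=O)C(F)(F)F)=[C:8]=[O:4])=[O:7].[C-:9]#[O+:1]`

`CC(C)(C)[C:2]1=[C:5](c2ccco2)[C:8](=[O:4])[C:9](=[O:1])[O:7]1>>CC(C)(C)[C:2]([C:5](c1ccco1)=[C:8]=[O:4])=[O:7].[C-:9]#[O+:1]`

Taken from left to right as drawn, the one reaction is a loss of carbon monoxide from a furan-2,3-dione to an alpha-oxoketene and so is the other.

The single change between the two structures is the group on C5: a trifluoroacetyl group in the trifluoroacetyl member, a 2-furyl group in the 2-furyl member. On the left of each reaction stands one molecule, a five-membered ring with two adjacent carbonyl groups. That ring is built from O7, C2, C5, C8 and C9; C8 carries O4, C9 carries O1, and C2 and C5 share the ring double bond. On the right stand two molecules. One is carbon monoxide, made of C9 and O1. The other is the alpha-oxoketene, with C5 at its centre: C2 on one side as a ketone carbon bearing O7, C8 on the other as the ketene carbon bearing O4. Two bonds are gone: O7-C9 breaks and C9-C8 breaks. No bond on the right joins a new pair of atoms. The right-hand side has multiple bonds between old neighbours instead: O7-C2 rises to a double bond, C8-C5 rises to a double bond, and C9-O1, a double bond on the left, stands as the triple bond of carbon monoxide on the right. C5-C2 drops to a single bond. The changed group is bonded to C5 on the left and on the right. C5 is itself an atom whose bonds change, and it stands next to C8, the atom that parts from C9. O7-C9 lies further off from the group.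

The four numbers rest on the structures optimised in the gas phase; reaction energies are ranked with their signs, the more negative being the lower, and not ranked at 1.0 kcal/mol or less apart; both reaction energies are defined alike: the difference between the separate, relaxed molecules of the two sides, with the left-hand side subtracted; neither the kind of energy nor the level changes: each number is an electronic reaction energy at B3LYP-D3(BJ)/def2-SVP.

The reaction energies in the gas phase are 19.7 kcal/mol (the trifluoroacetyl member) and 24.6 kcal/mol (the 2-furyl member); the trifluoroacetyl member's reaction energy is the lower of the two, by 4.9 kcal/mol.

For the reaction energy in a conductor-like polarizable continuum model of toluene the calculation returns 21.4 kcal/mol for the trifluoroacetyl member and 25.2 kcal/mol for the 2-furyl member: a difference of 3.8 kcal/mol, and the trifluoroacetyl member lies lower.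

The 2-furyl member's reaction energy less the trifluoroacetyl member's equals the energy of an exchange on paper, in which the 2-furyl member's reaction runs forwards and the trifluoroacetyl member's backwards.

On going from the gas phase to the conductor-like model of toluene the reaction energy of the trifluoroacetyl member shifts by +1.7 kcal/mol, the one of the 2-furyl member by +0.6 kcal/mol; the difference between the two changes by 1.1 kcal/mol, from +4.9 kcal/mol to +3.8 kcal/mol.

From 235 reactions of this class 341 pairs were formed and counted: this change of medium shifts a reaction energy by 0.9 kcal/mol and the difference within a pair by 0.2 kcal/mol, median sizes; in eight pairs out of ten the difference changes by at most 0.5 kcal/mol; 196 pairs can be ranked in the gas phase, and in the conductor-like model of toluene the ranking is unchanged in 190, reversed in none and lost, as too close, in 6; this pair is part of that count.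

For a pair of the class that was not counted, take the difference in the conductor-like model of toluene to be its value in the gas phase: within 0.5 kcal/mol of that value eight times out of ten; of the 196 ranked pairs the ranking survives in 190; single reaction energies are shifted at least twice as much, 0.9 kcal/mol against 0.2 kcal/mol in the median; the accuracy of the continuum model is not what these counts test.

The rule, applied to this pair, misses by 1.1 kcal/mol, outside the 0.5 kcal/mol allowed; the ranking is the same both times: the trifluoroacetyl member lies lower in the gas phase and in the conductor-like model of toluene.

How often such an estimate holds was counted on some computed cases of the class; for further cases it may hold less often.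

On the same geometries the more reliable ωB97M-V/def2-TZVP gives gas-phase reaction energies of +11.1 kcal/mol for the trifluoroacetyl member and +16.0 kcal/mol for the 2-furyl member.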